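`C[C:6]#[N+:1][S-:3].CCO[CH:2]=[C:9](C)C>>CCO[C@@H:2]1[C:6](C)=[N:1][S:3][C:9]1(C)C`

`C[C:6]#[N+:1][S-:3].C[C:9](C)=[CH:2]C=O>>C[C:6]1=[N:1][S:3][C:9](C)(C)[C@H:2]1C=O`

The two reactions shown share their class: either one, taken from left to right as drawn, is a 1,3-dipolar cycloaddition of a nitrile sulfide to an alkene.

The two reactions differ in one group, the substituent on C2: the ethoxy member carries an ethoxy group there, bound through its oxygen, and the formyl member a formyl group, bound through its carbonyl carbon. On the left-hand side of each stand two molecules. One is common to both members: a nitrile sulfide with a methyl group on C6, its chain running C6, N1, S3, with a formal positive charge on N1 and a formal negative charge on S3. The other is the member's alkene, with C2 doubly bonded to C9, one hydrogen and the varied group on C2, and two methyl groups on C9. The right-hand side of each is one molecule, a five-membered ring running C2, C6, N1, S3, C9, with no formal charges. Two bonds are new on the right-hand side: C6-C2 and S3-C9. None of the bonds on the left-hand side is gone: C6-N1, triple on the left, is double on the right, and C2-C9 drops to a single bond. The varied group sits on C2 on both sides, directly on an atom whose bonds change: next to C9 in the alkene, and next to both C6 and C9 in the ring.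

The four reaction energies are electronic energies, computed for the gas phase; at neither level is a structure relaxed again: reactants and products stand as optimised at B3LYP-D3(BJ)/def2-SVP; reaction energies are ranked with their signs, the more negative being the lower, and not ranked at 1.0 kcal/mol or less apart; right-hand side less left-hand side, taken between the separate, relaxed molecules of the two sides: that is either member's reaction energy. The ethoxy member has a reaction energy of -39.5 kcal/mol at B3LYP-D3(BJ)/def2-SVP, the formyl member one of -36.0 kcal/mol; the difference comes to 3.5 kcal/mol, and the lower value belongs to the ethoxy member. At B3LYP-D3(BJ)/def2-TZVP, -36.0 kcal/mol is computed as the reaction energy of the ethoxy member, -33.7 kcal/mol as that of the formyl member, so that the ethoxy member lies 2.3 kcal/mol lower. The formyl member's reaction energy less the ethoxy member's equals the energy of an exchange on paper, in which the formyl member's reaction runs forwards and the ethoxy member's backwards. Between B3LYP-D3(BJ)/def2-SVP and B3LYP-D3(BJ)/def2-TZVP the shifts in reaction energy are +3.5 kcal/mol for the ethoxy member, +2.3 kcal/mol for the formyl member; the difference was +3.5 kcal/mol and becomes +2.3 kcal/mol: a change of 1.2 kcal/mol. Within the class (1,131 counted pairs from 621 reactions), 0.5 kcal/mol is the median size of a difference's change, 3.6 kcal/mol that of a reaction energy's shift; in eight pairs out of ten the change is 1.1 kcal/mol or less; a lower member is named at B3LYP-D3(BJ)/def2-SVP in 879 pairs; at B3LYP-D3(BJ)/def2-TZVP that member stays lower in 820, gives way in none, and the call is too close in 59; that count includes this pair. For a pair of the class that was not counted, estimate the difference at B3LYP-D3(BJ)/def2-TZVP by the one at B3LYP-D3(BJ)/def2-SVP; eight times out of ten the two lie within 1.1 kcal/mol; in 820 of the 879 ranked pairs the lower member stays the same; for a single reaction energy the median shift is 3.6 kcal/mol, two times the difference's 0.5 kcal/mol or more; what is measured is the change of level, not the error of either level. This pair: a change of 1.2 kcal/mol in the difference, outside the 1.1 kcal/mol that covers eight pairs in ten; at B3LYP-D3(BJ)/def2-SVP as at B3LYP-D3(BJ)/def2-TZVP, the lower reaction energy belongs to the ethoxy member.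

How often such an estimate holds was counted on some computed cases of the class; for further cases it may hold less often.

On the same geometries the more reliable ωB97M-V/def2-TZVP gives reaction energies of -47.2 kcal/mol for the ethoxy member and -45.4 kcal/mol for the formyl member.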